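The bonds that have to be made in `N#C[c:4]1[cH:6][cH:3]o[cH:2]1.COC[C:5](C)=[S:9]>>COC[C@:5]1(C)[C@H:3]2O[C@H:2]([C:4](C#N)=[CH:6]2)[S:9]1` are C3-C5 and C2-S9.

The step drawn here, read from left to right, is a hetero-Diels-Alder reaction of a diene with a thiocarbonyl compound.

Which molecule brings which atoms? The diene is `N#C[c:4]1[cH:6][cH:3]o[cH:2]1`, a furan ring whose oxygen joins C2 and C3, the two ends of the diene. C2 and C3 each carry a hydrogen. C4 is bonded to C2 and carries the cyano group, and C6 is bonded to C3 and carries a hydrogen. The thiocarbonyl compound is `COC[C:5](C)=[S:9]`, in which C5 is double-bonded to S9 and carries a methyl group and a methoxymethyl group.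

What becomes of the double bonds? C3-C6 drops to a single bond, as do C4-C2 and C5-S9, and C6-C4 rises to a double bond.

What is new in the product? In `COC[C@@:5]1(C)[S:9][C@@H:2]2O[C@H:3]1[CH:6]=[C:4]2C#N` the oxygen bridges C2 and C3 of a new ring that contains S9, C5 and the C6-C4 double bond. C2 now bears S9, and C3 now bears C5.

What shape has the saddle point? Its reacting atoms form a ring of six atoms, and it is endo, with methoxymethyl as the reference group.

Both barriers count from the separated molecules, at B3LYP-D3(BJ)/def2-SVP in the gas phase, with geometries and harmonic frequencies of that level; in this class two molecules meet at the saddle point. Zero-point energy is what a molecule's vibrations keep at absolute zero; a barrier takes in its change from starting point to saddle point. This step's barrier: 6.4 kcal/mol in electronic energy, 7.9 kcal/mol with zero-point energy; the correction is +1.5 kcal/mol. Four in five of 148 counted steps of the class show a correction from +0.9 kcal/mol to +1.8 kcal/mol, median +1.4 kcal/mol; this step's correction lies inside that range. With only the electronic barrier of a further step in hand: add 1.4 kcal/mol, keep 0.5 kcal/mol as margin; at least four of five counted steps lay inside. Tried on this step: 6.4 kcal/mol and 1.4 kcal/mol add up to 7.8 kcal/mol; the calculation gives 7.9 kcal/mol: 0.1 kcal/mol off, inside the margin.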